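`O=C[C:4]1=[CH:5][C@H:9](c2ccccc2)[N:3]=[N:2][CH2:6]1>>O=C[C:4](/[CH:5]=[CH:9]/c1ccccc1)=[CH2:6].[N:3]#[N:2]`

`N#CC[C:4]1=[CH:5][C@@H:9](c2ccccc2)[N:3]=[N:2][CH2:6]1>>N#CC[C:4](/[CH:5]=[CH:9]/c1ccccc1)=[CH2:6].[N:3]#[N:2]`

Read from left to right, both reactions drawn here are of one class: each is a retro-Diels-Alder loss of dinitrogen from a 3,6-dihydropyridazine to a diene.

Same in both: a six-membered ring running C4, C5, C9, N3, N2, C6 and back to C4. C4 and C5 share a double bond, N2 and N3 share another, C6 is a methylene, and C9 holds one hydrogen and a phenyl group. In the formyl member and the cyanomethyl member alike, two bonds break, C9-N3 and C6-N2, and no bond forms between atoms that were unbonded. Most of the remaining changes stay inside the carbon chain: C9-C5 rises to a double bond, C4-C6 rises to a double bond, and C5-C4 drops to a single bond. N2 and N3 leave as dinitrogen, triple-bonded where the ring had them double-bonded.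

The one group that differs sits on C4: formyl in the formyl member, cyanomethyl in the cyanomethyl member. Each is joined to C4 through its own carbon. C4 keeps all three of its neighbours, so the group is on no atom that loses a bond outright. It is directly next to C6, which loses its bond to N2, and C4 is an end of both C5-C4 and C4-C6.

Each reaction gives dinitrogen and an open-chain diene. In that diene, C6 is a terminal methylene on C4, which still bears the varied group, and C9 carries the phenyl group.

The barriers are given in electronic energy, in the gas phase; each structure is the one optimised at B3LYP-D3(BJ)/def2-SVP, whatever the level of its energy; the zero of both barriers is the reactant at its lowest located minimum; gaps of 1.0 kcal/mol or less are left uncalled.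

At B3LYP/def2-SVP the calculation gives 3.1 kcal/mol for the formyl member and 6.1 kcal/mol for the cyanomethyl member; the gap is 3.0 kcal/mol, and the lower barrier is the formyl member's.

The formyl member's barrier stands at 4.4 kcal/mol and the cyanomethyl member's at 7.5 kcal/mol at B3LYP-D3(BJ)/def2-SVP; the formyl member's is the lower by 3.1 kcal/mol.

The barriers move by +1.3 kcal/mol for the formyl member and by +1.4 kcal/mol for the cyanomethyl member between B3LYP/def2-SVP and B3LYP-D3(BJ)/def2-SVP; the gap, the cyanomethyl member's barrier less the formyl member's, goes from +3.0 kcal/mol to +3.1 kcal/mol: a move of 0.1 kcal/mol.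

Over 315 counted pairs, made of 253 reactions of this class, the sizes of the moves have these medians: 0.4 kcal/mol for a barrier, 0.3 kcal/mol for a gap; for eight of ten gaps the move is 0.8 kcal/mol or less; counted over the 159 pairs whose gap is called at B3LYP/def2-SVP: the same order at B3LYP-D3(BJ)/def2-SVP in 128, the other order in 1, too close to call in 30; this pair is among those counted.

Where a further pair of the class comes in, the gap at B3LYP/def2-SVP carries over to B3LYP-D3(BJ)/def2-SVP as it is, within 0.8 kcal/mol in eight cases of ten; against a gap's 0.3 kcal/mol, a barrier's own median move is 0.4 kcal/mol: more, but not twice as much; the 0.8 kcal/mol comes from the spread of the gaps' moves and says nothing of the error of either level.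

The gap of this pair moves by 0.1 kcal/mol, which lies within the 0.8 kcal/mol that covers eight cases of ten; the order of the two holds, with the formyl member the lower at B3LYP/def2-SVP as at B3LYP-D3(BJ)/def2-SVP.

How often such an estimate holds was counted on some computed cases of the class; for further cases it may hold less often.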